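`Br[C:8]([CH:2]=[CH2:3])=[CH2:6].Fc1cccc(C[CH:5]=[O:9])c1`

C6-C5 and C3-O9 are the two bonds that have to be made in `Br[C:8]([CH:2]=[CH2:3])=[CH2:6].Fc1cccc(C[CH:5]=[O:9])c1>>Fc1cccc(C[C@@H:5]2[CH2:6][C:8](Br)=[CH:2][CH2:3][O:9]2)c1`. C5-O9 drops to a single bond, C6-C8 and C2-C3 each drop to a single bond as well, and C8-C2 rises to a double bond. The product as drawn holds a ring of six atoms, C5, C6, C8, C2, C3 and O9, and the bromine stays on C8. As drawn, from left to right, this step is a hetero-Diels-Alder reaction of a diene with a heterodienophile. The transition state is endo, and its reacting atoms form a ring of six atoms.

A sceptic wants to know what "the barrier" of this saddle point means before accepting any figure. Which kind of energy is meant? From which starting point is it counted? Does a change of either give another number?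

The convention has to be named first: unless something else is named, an energy here is an electronic energy at ωB97M-V/def2-TZVP on geometries from B3LYP-D3(BJ)/def2-SVP in the gas phase and a barrier is counted from the separated molecules. On that convention this step has a barrier that comes to 24.1 kcal/mol in electronic energy above the separated molecules at ωB97M-V/def2-TZVP//B3LYP-D3(BJ)/def2-SVP in the gas phase.

That is a bare electronic energy, and molecules vibrate. What does the zero-point energy do to it? With it, the step has a barrier that comes to 26.2 kcal/mol in electronic energy with zero-point energy above the separated molecules at ωB97M-V/def2-TZVP//B3LYP-D3(BJ)/def2-SVP in the gas phase.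

The enthalpy has to be known next. The enthalpy of activation is the enthalpy of the transition state minus the enthalpy of the reactants at a given temperature. Here the step has a barrier that comes to 25.3 kcal/mol in enthalpy above the separated molecules at ωB97M-V/def2-TZVP//B3LYP-D3(BJ)/def2-SVP in the gas phase.

Two further choices remain to be asked about. The harmonic count yields a barrier that comes to 40.0 kcal/mol in free energy (harmonic, 1 atm) above the separated molecules at ωB97M-V/def2-TZVP//B3LYP-D3(BJ)/def2-SVP in the gas phase. What does another treatment of the low modes do? The step then has a barrier that comes to 40.8 kcal/mol in free energy (low modes after Grimme, 1 atm) above the separated molecules at ωB97M-V/def2-TZVP//B3LYP-D3(BJ)/def2-SVP in the gas phase.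

And the standard state? The harmonic count, moved to the other one, yields a barrier that comes to 38.2 kcal/mol in free energy (harmonic, 1 M) above the separated molecules at ωB97M-V/def2-TZVP//B3LYP-D3(BJ)/def2-SVP in the gas phase. The count with the low modes treated apart yields a barrier that comes to 38.9 kcal/mol in free energy (low modes after Grimme, 1 M) above the separated molecules at ωB97M-V/def2-TZVP//B3LYP-D3(BJ)/def2-SVP in the gas phase.

All of these start from the separated molecules. Is that the right zero? The two partners can form a complex, and the count can start there. From that complex the step has a barrier that comes to 27.2 kcal/mol in electronic energy above the complex of the two partners at ωB97M-V/def2-TZVP//B3LYP-D3(BJ)/def2-SVP in the gas phase. The same start, in free energy, belongs to a barrier that comes to 32.7 kcal/mol in free energy (harmonic, 1 M) above the complex of the two partners at ωB97M-V/def2-TZVP//B3LYP-D3(BJ)/def2-SVP in the gas phase.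

How far apart do the two zeros lie? Counted from the complex of the two partners the barrier in electronic energy at B3LYP-D3(BJ)/def2-SVP in the gas phase is 4.7 kcal/mol higher than counted from the separated molecules. Keep basis-set superposition in mind: with a double-zeta basis, partners that sit close use each other's basis functions, so the complex and the saddle point both come out a few kcal/mol too low relative to the separated molecules.

Where does the step lead? The step has a reaction energy that comes to -24.2 kcal/mol in electronic energy between the minima at the two ends of the path at ωB97M-V/def2-TZVP//B3LYP-D3(BJ)/def2-SVP in the gas phase. It also has a reaction energy that comes to -22.9 kcal/mol in electronic energy between the minima at the two ends of the path at B3LYP-D3(BJ)/def2-SVP in the gas phase.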